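How far along its path does the saddle point of this step lie, and does it stand with the others of its class: `COC(=O)[C:3](/[CH:1]=[N:5]/COC(C)=O)=[N+:9]=[N-:8]>>COC(=O)[c:3]1[cH:1][n:5](COC(C)=O)[n:8][n:9]1`?

Let us start with what sits on the reacting atoms, as drawn. C3 carries a methyl ester group, joined through its carbonyl carbon, and it also carries the diazo unit, with N9 bonded to C3 and N8 at the end of that unit. C1, the next atom along, is a carbon with one hydrogen, bonded to C3 on one side and double-bonded to N5 on the other. N5 is the imine nitrogen, and its substituent is an acetoxymethyl group: a methylene attached to N5, then an oxygen, then an acetyl group. So the ester group stands on the diazo carbon, right next to C1, and the acetoxymethyl group stands on the nitrogen that receives the new bond. The formal charges of the reactant both lie in the diazo unit, a positive one on N9 and a negative one on N8. N5 and C1 carry none.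

The step drawn here, read from left to right, is a ring closure of an alpha-diazoimine to a 1,2,3-triazole.

Now take it slowly, atom by atom. The open chain runs N8, N9, C3, C1, N5, and its two ends are N8 and N5. One bond forms as drawn, N5-N8, and it joins those two ends. The product holds a five-membered ring. Walking round that ring from the carbon with the ester group gives C3, C1, N5, N8, N9 and back to C3. Reactant and product hold the same atoms, and each substituent stays where it was: C3 keeps the ester group, C1 keeps its hydrogen, and N5 keeps the acetoxymethyl group. N5 now has three neighbours, namely C1, N8 and the methylene carbon. Written with localised bonds, the ring shows three further changes: C1-C3 rises to a double bond, and N5-C1 and C3-N9 each drop to a single bond. The product as drawn carries no formal charges.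

How far a bond has come means the share that it has made of its change in Wiberg bond order between the path's two ends; energies are electronic, at B3LYP-D3(BJ)/def2-SVP, in the gas phase, counted from the minimum at the reactant end of the path. 9.3 kcal/mol up to the saddle point, -12.7 kcal/mol from end to end of the path. At the saddle point N5-N8 measures 2.11 Å (bond order 0.40). The forming bond has come 30% of its way at the saddle point; the 88 steps of its class computed alike show a median of 20%, eight of ten between 16% and 23%: this step lies over the upper end of that span. Cut in two at their median reaction energy, -20.4 kcal/mol, these steps part so: the more downhill half has its saddle points at a median of 19%, the other half at 22%: in this class the bonds have come less far at the saddle points of the more downhill steps; this step is of the less downhill half. Beside two other classes computed alike, from the most downhill on, each with its median reaction energy and the median of how far the bonds have come at its saddle points: 376 steps of the kind a retro-Diels-Alder loss of dinitrogen from the bicyclic adduct of an azine and an alkene: -35.3 kcal/mol, 39%; this step's own class, 88 steps: -20.4 kcal/mol, 20%; 35 steps of the kind a 1,5-shift of an acyl group from oxygen to nitrogen: -6.4 kcal/mol, 37%. In this step's class the bonds have come within 4 points of the class's median in eight of ten or more of the steps: so much to allow for on a next step of the class; less far the more downhill that next step is.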